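The reaction as drawn is `CC(=O)N(C)[C:6]1=[C:8](C)[CH2:7][N:3]=[N:5][CH2:2]1>>CC(=O)N(C)[C:6]([C:8](C)=[CH2:7])=[CH2:2].[N:3]#[N:5]`. The step drawn here, read from left to right, is a retro-Diels-Alder loss of dinitrogen from a 3,6-dihydropyridazine to a diene. Each of the two nitrogen atoms of the reactant has a methylene group as its neighbour: N3 is bonded to C7, and N5 is bonded to C2. C7 is attached to C8, which bears a methyl group, and C2 is attached to C6, which bears an amide nitrogen carrying a methyl group and an acetyl group. The reactant is a six-membered ring of C6, C8, C7, N3, N5 and C2, with one double bond drawn between C6 and C8 and another between N3 and N5. Two bonds break, C7-N3 and C2-N5, and the ring opens at both. N3 and N5 form the product dinitrogen, in which N5-N3 rises to a triple bond. In the carbon product, C7-C8 rises to a double bond and C6-C2 rises to a double bond, while C8-C6 drops to a single bond. C7 and C2 are the methylene ends of this open-chain diene, and C8 and C6 are its inner carbons. Every barrier is taken from the reactant at its lowest located minimum; no structure was relaxed in a solvent model: each such model acts on the gas-phase geometries as they are; the barriers told here are electronic energies, all at B3LYP-D3(BJ)/def2-SVP. This step has a barrier of 11.3 kcal/mol in the gas phase and one of 12.6 kcal/mol in a conductor-like polarizable continuum model of toluene, and the shift is +1.3 kcal/mol. Looking at all 345 counted steps of this class, this change of medium moves the barrier by +1.0 kcal/mol in the median; +0.5 kcal/mol to +1.2 kcal/mol covers eight of ten steps; this step is one of the counted; it lies above that span. Turning to a further step of this class, its barrier in the gas phase plus 1.0 kcal/mol stands for the one in the conductor-like model of toluene, in most cases within 0.5 kcal/mol, the span's greatest distance from the median; no error of a continuum model is in that margin, only the spread of the shift. Worked through for this step, 11.3 kcal/mol plus 1.0 kcal/mol equals 12.3 kcal/mol; the barrier computed in the conductor-like model of toluene is 12.6 kcal/mol, so that 0.3 kcal/mol lies between the two, inside the margin; without the 1.0 kcal/mol of the rule the gap is 1.3 kcal/mol; a step past the span's end nearer the median may still be inside the margin, which goes by the longer side.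

How often such an estimate holds was counted on some computed cases of the class; for further cases it may hold less often.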